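Fluorine sits on both chain ends, and a positively charged oxygen sits on the carbon between the two arms: `[OH+]=C(/[CH:5]=[CH:6]/F)/[CH:7]=[CH:8]/F>>OC1=[CH:7][C@H:8](F)[C@@H:6](F)[CH+:5]1`.

The step drawn here, read from left to right, is a Nazarov cyclisation.

The reactant is an open-chain cation. Its central carbon carries no label. This carbon has a double bond to an oxygen that bears one hydrogen and, as drawn, the positive charge. Two arms of two carbons leave the central carbon, and each arm is a carbon-carbon double bond: C5-C6 on one side, C7-C8 on the other. C5 and C7 stand directly on the central carbon, and each bears one hydrogen. C6 and C8 are the chain ends, and each bears one hydrogen and one fluorine. Across each double bond, the fluorine stands trans to the central carbon. Both sides of the arrow hold the same atoms and the same overall charge, so one cation becomes another.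

C6-C8 forms and joins the two fluorine-bearing ends. The product is a five-membered carbon ring, which reads, in order, the central carbon, C7, C8, C6, C5. C6-C5 drops to a single bond. C7-C8 drops to a single bond. The central carbon now has a single bond to a neutral hydroxyl group and a double bond to C7. C6 and C8 are now stereocentres, each with its fluorine and one hydrogen. C5 bears one hydrogen and the positive charge, and it stands in the ring beside the hydroxyl-bearing carbon.

In this class one molecule passes through the saddle point; level, geometries and harmonic frequencies: B3LYP-D3(BJ)/def2-SVP, gas phase; both barriers count from the reactant at its lowest located minimum.

The energy that vibrations keep at absolute zero, the zero-point energy, differs between starting point and saddle point: that difference is added.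

This reaction's barrier: 27.4 kcal/mol in electronic energy, 26.5 kcal/mol with zero-point energy; the correction is -0.9 kcal/mol.

Over 133 counted reactions of the class: a median of -0.8 kcal/mol, -1.0 kcal/mol to -0.5 kcal/mol for four in five.

What to try on a further reaction of the class: take off 0.8 kcal/mol, allow a margin of 0.3 kcal/mol; at least four cases in five stayed inside that.

For this reaction the median correction gives 26.6 kcal/mol, the computed barrier 26.5 kcal/mol: a gap of 0.1 kcal/mol, inside the margin.

How often such an estimate holds was counted on some computed cases of the class; for further cases it may hold less often.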